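Student: When people quote "the barrier" of a step, which number do they mean, given that one saddle point can carry several?

Tutor: Let us take one case and look at the drawing, `COC1=[CH:2][C@:4]2(CO)[N:10]=[N:8][C@H:6]1[N:7]=[N:9]2>>COc1[cH:6][n:8][n:10][c:4](CO)[cH:2]1.[N:7]#[N:9]`. C4 carries a hydroxymethyl group and is bonded to C2, N9 and N10. C6 carries a hydrogen and is bonded to N7, N8 and the ring carbon that bears the methoxy group. That ring carbon is joined by a double bond to C2, so the methoxy group stands next to C6. Three bridges span C4 and C6: C2 with the methoxy carbon, N10 with N8, and N9 with N7. Two bonds break as drawn, C4-N9 and N7-C6. N7 and N9 leave as dinitrogen, and the six atoms left behind make one ring with N8 and N10 side by side. As drawn, from left to right, this step is a retro-Diels-Alder loss of dinitrogen from the bicyclic adduct of an azine and an alkyne.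

How high does the saddle point stand above the reactant? Does that height move when the kind of energy changes, when the level changes, or when a continuum medium is switched on? Where does the step end?

For what comes now, the level is ωB97M-V/def2-TZVP//B3LYP-D3(BJ)/def2-SVP in the gas phase, the energies are given in electronic energy and a barrier is counted from the reactant at its lowest located minimum, unless something else is named. The saddle point stands at a barrier of 2.3 kcal/mol at ωB97M-V/def2-TZVP//B3LYP-D3(BJ)/def2-SVP in the gas phase, in electronic energy, above the reactant at its lowest located minimum.

Now walk from one kind of energy to the next. The zero-point correction brings a barrier of 1.5 kcal/mol at ωB97M-V/def2-TZVP//B3LYP-D3(BJ)/def2-SVP in the gas phase, in electronic energy with zero-point energy, above the reactant at its lowest located minimum. Enthalpy comes next, with a barrier of 1.4 kcal/mol at ωB97M-V/def2-TZVP//B3LYP-D3(BJ)/def2-SVP in the gas phase, in enthalpy, above the reactant at its lowest located minimum. Free energy gives a barrier of 1.5 kcal/mol at ωB97M-V/def2-TZVP//B3LYP-D3(BJ)/def2-SVP in the gas phase, in free energy (harmonic, 1 atm), above the reactant at its lowest located minimum. The treatment of the low modes is the next switch, and it gives a barrier of 1.5 kcal/mol at ωB97M-V/def2-TZVP//B3LYP-D3(BJ)/def2-SVP in the gas phase, in free energy (low modes after Grimme, 1 atm), above the reactant at its lowest located minimum. The standard state of a free energy for dissolved species is the reference concentration to which every species is referred, so that the value belongs to that concentration and to no other. With that reference, the harmonic treatment gives a barrier of 1.5 kcal/mol at ωB97M-V/def2-TZVP//B3LYP-D3(BJ)/def2-SVP in the gas phase, in free energy (harmonic, 1 M), above the reactant at its lowest located minimum.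

What happens to the number when the geometries stay put and only the energy evaluation is exchanged? With the saddle point and the minima on both sides kept as optimised at B3LYP-D3(BJ)/def2-SVP, the barrier in electronic energy above the reactant at its lowest located minimum in the gas phase comes to 1.2 kcal/mol at B3LYP-D3(BJ)/def2-SVP, 1.8 kcal/mol at M06-2X/6-311+G(d,p), 2.8 kcal/mol at ωB97X-D/def2-SVP, 2.4 kcal/mol at ωB97X-D/def2-TZVP and 2.3 kcal/mol at ωB97M-V/def2-TZVP.

Last comes the medium. With a continuum switched on, the barrier, counted from the reactant at its lowest located minimum, moves by 0.0 kcal/mol on the way from the gas phase into the SMD (solvation model based on density) continuum model of acetonitrile, at B3LYP-D3(BJ)/def2-SVP, in electronic energy: the two values count as about the same.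

Where does the step lead? The path closes with a -65.1 kcal/mol reaction energy at ωB97M-V/def2-TZVP//B3LYP-D3(BJ)/def2-SVP in the gas phase, in electronic energy, between the minima at the two ends of the path.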